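`[CH:4]#[N+:1][O-:9].c1coc([C:5]#[N:8])n1>>c1coc(-[c:5]2[o:9][n:1][cH:4][n:8]2)n1`

`Br[C:4]#[N+:1][O-:9].c1coc([C:5]#[N:8])n1>>Br[c:4]1[n:1][o:9][c:5](-c2ncco2)[n:8]1`

The two reactions shown share their class: either one, taken from left to right as drawn, is a 1,3-dipolar cycloaddition of a nitrile oxide to a cyano group.

The single change between the two structures sits on C4: the hydrogen member has a hydrogen atom there, the bromo member a bromine atom. On the left-hand side of each reaction stand two separate molecules. One is the nitrile oxide, a three-atom chain of C4, N1 and O9, with a triple bond C4-N1, a plus charge on N1 and a minus charge on O9. The other, in both members, is an oxazole ring carrying a cyano group, whose carbon is C5 and whose nitrogen is N8. On the right-hand side stands one molecule, with a new five-membered ring made of C4, N1, O9, C5 and N8, linked through C5 to the oxazole ring. Two bonds form, C4-N8 and O9-C5, and they close the new ring. What is gone are the two triple bonds: C4-N1 and N8-C5 are triple on the left, and on the right each is a ring bond, neither of them triple. The charges on N1 and O9 are gone as well. The changed group stands on C4 on both sides, directly on an atom whose bonds change: at the end of the chain on the left, and on the new ring on the right, with C4 between N1 and N8.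

One definition serves both members: right-hand side less left-hand side, taken between the separate, relaxed molecules of the two sides; a difference of 1.0 kcal/mol or less is too close to call; above that, the lower reaction energy is the more negative or less positive one; neither the level nor the medium changes: each number is a reaction energy at B3LYP-D3(BJ)/def2-SVP in the gas phase; the four numbers rest on the structures optimised at B3LYP-D3(BJ)/def2-SVP, on which the harmonic frequencies are computed at the same level; each free energy is that of ideal gases at 1 atm and 298.15 K; both reactions join two molecules into one; the entropy lost with the free motion of two molecules enters only the free energy, with a plus sign.

In electronic energy the hydrogen member shows a reaction energy of -57.0 kcal/mol, the bromo member one of -61.5 kcal/mol: a difference of 4.5 kcal/mol, and the bromo member lies lower.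

In free energy, -40.0 kcal/mol is computed as the reaction energy of the hydrogen member, -44.8 kcal/mol as that of the bromo member; the two differ by 4.8 kcal/mol, with the bromo member the lower.

The difference, the bromo member's reaction energy less the hydrogen member's, is what a formal exchange would cost or give: the bromo member's reaction forwards together with the hydrogen member's backwards.

The hydrogen member's reaction energy shifts by +17.0 kcal/mol between electronic energy and free energy; the bromo member's shifts by +16.7 kcal/mol; the difference was -4.5 kcal/mol and becomes -4.8 kcal/mol: a change of 0.3 kcal/mol.

For this class the count runs over 60 pairs, which draw on 45 reactions: this change of the kind of energy shifts a reaction energy by 17.7 kcal/mol and the difference within a pair by 0.5 kcal/mol, median sizes; in eight pairs out of ten the difference changes by at most 1.3 kcal/mol; 39 pairs can be ranked in electronic energy, and in free energy the ranking is unchanged in 31, reversed in none and lost, as too close, in 8; that count includes this pair.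

Given a further pair from this class, the difference in free energy can be put equal to the one in electronic energy, a rule that is off by 1.3 kcal/mol or less eight times out of ten; of the 39 ranked pairs the ranking survives in 31; one reaction energy alone shifts by 17.7 kcal/mol in the median, at least double the 0.5 kcal/mol of a difference; agreement between the two settings is counted; the accuracy of the harmonic treatment is a separate matter.

For this pair the rule is off by 0.3 kcal/mol, a miss within the 1.3 kcal/mol that covers eight pairs in ten; the bromo member stays the lower member, in electronic energy and in free energy.

How often such an estimate holds was counted on some computed cases of the class; for further cases it may hold less often.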